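The reactant `O[C@H]1[C@H]2[CH2:9][O:5][C@@H]12` is a fused bicycle in which a three-membered carbon ring shares one edge with a four-membered ether ring. The reacting carbon, C9, is the methylene member of the ether ring. It carries the two hydrogens H9a and H9b, and its ring neighbours are the oxygen O5 on one side and a carbon of the three-membered ring on the other. The hydroxyl group sits on the carbon of the three-membered ring that lies outside the ether ring, and that carbon is not bonded to C9. In the labelled reaction `O[C@@H]1[C@H]2[C@@H]1[CH2:9][O:5]2>>[H][H].O[C@@H]1[C@H]2[C@@H]1[C-:9]=[O+:5]2` both hydrogens leave the same carbon. C9-H9a breaks, C9-H9b breaks, and H9a-H9b forms, so the three reacting atoms make up a three-membered ring at the transition state. The products are dihydrogen and `O[C@H]1[C@H]2[C-:9]=[O+:5][C@@H]12`, drawn with a negative formal charge on C9 and a positive one on O5.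

From the structures alone, the forecaster reasoned that the lone pair on O5 would support the divalent carbon left behind. It expected the rigid bicyclic skeleton to work against this, and it judged that the hydroxyl group would be too remote to help. The forecaster argued that expelling a diatomic from a closed-shell ether should cost a great deal of energy, so the barrier was expected to be high and the transition state was expected to lie late. On the sequence, the forecaster pictured an unsymmetrical departure in which H9a would swing away from C9 while H9b would remain bound. It expected the bond between the two hydrogens to close only afterwards, so that the path would run in two stages.

Two conventions are needed for the walk along the path: barriers are counted from the minimum at the reactant end of the path; unless something else is named they are given in electronic energy, in the gas phase, at B3LYP-D3(BJ)/def2-SVP, and bond orders are Wiberg bond orders in the IAO basis.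

What to look at near the reactant end is how the two hydrogens on C9 stand relative to the carbon and to each other: 4% into the stretch of the path in which the bonds change, the energy at B3LYP-D3(BJ)/def2-SVP stands at 41.0 kcal/mol; H9a-H9b is 1.66 Å long (bond order 0.00), C9-H9a is 1.09 Å long (0.93), C9-H9b is 1.43 Å long (0.78).

The next question is where the top of the path lies and how high it is. At this level of theory, the transition state lies at 53% of the stretch of the path in which the bonds change. The calculation gives a barrier of 86.2 kcal/mol in electronic energy above the minimum at the reactant end of the path at B3LYP-D3(BJ)/def2-SVP in the gas phase and, beside it, a barrier of 91.9 kcal/mol in electronic energy above the minimum at the reactant end of the path at ωB97M-V/def2-TZVP//B3LYP-D3(BJ)/def2-SVP in the gas phase. On the height, the blind forecast of 82.0 kcal/mol for the barrier in electronic energy above the minimum at the reactant end of the path at B3LYP-D3(BJ)/def2-SVP in the gas phase came out 4.2 kcal/mol too low. On the location of the saddle point, the blind forecast that the transition state would be late does not hold: the transition state is central.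

Beyond the top, the quantities to watch are the distance between the two hydrogens and what remains of their ties to C9: 73% into the stretch of the path in which the bonds change, the energy at B3LYP-D3(BJ)/def2-SVP stands at 83.6 kcal/mol; H9a-H9b is 0.82 Å long (bond order 0.74), C9-H9a is 1.65 Å long (0.22), C9-H9b is 2.34 Å long (0.16).

Do the bonds change one after the other? According to the bond orders at this level, along the path C9-H9b changes before H9a-H9b, and along the path C9-H9b changes before C9-H9a. The guess that H9a would swing away while H9b remained bound does not hold: the departure is unsymmetrical, but it is H9b that leaves first. For the pair of bonds that the forecaster ranked, the blind forecast that C9-H9a would change before H9a-H9b along the path stays open: the calculation does not settle it. On the shape of the path as a whole, the forecast that the path would run in two stages does not hold: the path runs in one stage.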